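Let us put the step on the board: `N(c1c2cc(OC)c(cc2nc(n1)OC)OC)([C:5]([O:7][C:8](C)([CH3:3])C)=[O:1])CC>>[OH:1][C:5](=[O:7])N(c1c2c(nc(n1)OC)cc(OC)c(c2)OC)CC.C[C:8](=[CH2:3])C`. We begin at C5, the carbonyl carbon of the carbamate. It carries the double-bonded O1, the single-bonded O7, and a nitrogen that also bears an ethyl group and the fused ring system with its three methoxy groups. O7 links C5 to C8, the central carbon of the tert-butyl group. C3 is one of the three methyl carbons on C8, and H3 is one of the hydrogens on C3.

As drawn, the step is a loss of isobutene from a tert-butyl carbamate. What has to change between the two sides? One bond forms, O1-H3, and two break, O7-C8 and C3-H3. In the drawn product, C5-O1 drops to a single bond, C5-O7 becomes double, and C8-C3 rises to a double bond.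

Now we have questions for the saddle point. How long are the three bonds there, and which of the two breaking bonds has stretched further? In the reactant we read O7-C8 measuring 1.46 Å at the path's start and C3-H3 measuring 1.09 Å at the path's reactant end. The saddle point shows 1.38 Å for O1-H3 and 2.17 Å for O7-C8 and 1.26 Å for C3-H3. In the product we find an O1-H3 distance of 0.98 Å at the product end.

A word on terms: the Wiberg bond orders are those of GFN2-xTB. What bond orders go with those lengths? The three bonds that form or break carry a bond order of 0.29 for O1-H3 at the transition state, a bond order of 0.21 for O7-C8 and a bond order of 0.53 for C3-H3. For the three bonds whose drawn order changes, we read a bond order of 1.35 for C5-O1, a bond order of 1.44 for C5-O7 and a bond order of 1.36 for C8-C3.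

That leaves the energies. The neural network potential OrbMol v2 yielded energies and structures. The potential approximates ωB97M-V with def2-TZVPD. Electronic energies were corrected by a small network trained on like steps at the potential's target DFT level. As we turn to them, barriers start from the minimum at the start of the path, as gas-phase electronic energy. How high is the saddle point? The computation finds a 42.5 kcal/mol barrier. And where does the step finish? For the two sides we have a 12.2 kcal/mol reaction energy from the first minimum to the last, where the products stay together as one complex. The path started from one initial conformer. Zero-point energy is not part of the electronic energies, and a hydrogen moves in this step.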